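Look at the groups around the reacting atoms in `C[Si](C)(C)C[C@H:2]1[CH:5]=[CH:8][CH2:1][N:9]=[N:4]1`. C2 carries one hydrogen and a trimethylsilylmethyl group, and its ring neighbours are N4 and C5. Where is the silicon? It stands on the unlabelled methylene carbon attached to C2, so one carbon separates the silicon from C2. C1, across the ring from C2, is a methylene carbon with two hydrogens, and its ring neighbours are N9 and C8. The ring has six atoms, in the order C2, C5, C8, C1, N9, N4, and it holds two double bonds as drawn, C5-C8 between the carbons and N9-N4 between the nitrogens.

Now you can read the whole step as drawn: `C[Si](C)(C)C[C@H:2]1[CH:5]=[CH:8][CH2:1][N:9]=[N:4]1>>C[Si](C)(C)C/[CH:2]=[CH:5]/[CH:8]=[CH2:1].[N:9]#[N:4]`. What leaves the ring? The two nitrogens leave as `[N:9]#[N:4]`, so each of them gives up its bond to carbon: C2-N4 breaks and C1-N9 breaks. What remains of the ring? You are left with an open chain of four carbons, C2, C5, C8 and C1. Now look at where its double bonds stand. C5-C8 drops to a single bond, while C2-C5 and C8-C1 rise to double bonds, and you have the diene `[CH2:1]=[CH:8]/[CH:5]=[CH:2]/C[Si](C)(C)C`. Where does the trimethylsilylmethyl group end up? It stays on C2, so it stands at one end of the diene, and C1 is the methylene end at the other. N9-N4, a double bond in the ring, rises to a triple bond in `N#N`. C2 is drawn as a stereocentre in the reactant, and in the product it is one carbon of the C2-C5 double bond.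

Energies are electronic, at B3LYP-D3(BJ)/def2-SVP; the barrier is counted from the minimum at the reactant end of the path; each number in a solvent rests on single points at the gas-phase geometries and is set against the gas phase; 0.5 kcal/mol or less counts as about the same. In the calculation, the step has a barrier of 6.8 kcal/mol in the gas phase. In the conductor-like model acetonitrile raises the barrier by 1.8 kcal/mol and toluene raises it by 1.0 kcal/mol. In SMD acetonitrile raises the barrier by 2.3 kcal/mol and toluene raises it by 1.2 kcal/mol. For each solvent the two continuum models, the conductor-like one and SMD, give barriers within 0.5 kcal/mol of each other. Charges are IAO charges. The labelled atoms are the ring carbons C2, C5, C8 and C1 and the ring nitrogens N4 and N9, and the bonds that change at them are C2-N4 and C1-N9, which break, C2-C5 and C8-C1, which rise to double bonds, C5-C8, which drops to a single bond, and N9-N4, which rises to a triple bond. At the transition state the labelled atoms bear about as much charge, signs aside, as at the reactant end of the path. Of every 100 steps computed alike whose labelled atoms bear about as much charge, signs aside, at the transition state, acetonitrile in the conductor-like model lowers the barrier in 51, leaves it about the same in 33 and raises it in 16: this step is one of the 16 with the higher barrier; in SMD acetonitrile raises this step's barrier.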